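`COC(=O)c1cccc([C:4]#[N+:8][S-:2])c1.Cl[C:1]#[CH:9]`

Two bonds have to be made, C4-C1 and S2-C9, and no bond has to be broken outright, while C4-N8 and C1-C9 stay in place and go down in bond order. The whole change is `COC(=O)c1cccc([C:4]#[N+:8][S-:2])c1.Cl[C:1]#[CH:9]>>COC(=O)c1cccc(-[c:4]2[n:8][s:2][cH:9][c:1]2Cl)c1`. As drawn, from left to right, this step is a 1,3-dipolar cycloaddition of a nitrile sulfide to an alkyne.

Start with what goes into the flask. The nitrile sulfide is `COC(=O)c1cccc([C:4]#[N+:8][S-:2])c1`. Its working part is a chain of three atoms: C4 is bonded to N8, and N8 is bonded to S2. As drawn, N8 carries the formal plus charge and S2 the formal minus charge. The bond from C4 to N8 is drawn triple. S2 has N8 as its one neighbour, and N8 carries no group beyond C4 and S2. C4 carries a benzene ring, and that ring has a methyl ester group meta to C4. The ester group takes no part in the bond changes as drawn.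

The other partner is `[CH:9]#[C:1]Cl`, chloroethyne, a two-carbon alkyne. Its carbon C1 carries the chlorine and its carbon C9 carries the hydrogen, and the bond between them is drawn triple.

Now the connections. C4, the carbon with the aryl group, is joined to C1, the carbon with the chlorine. S2 is joined to C9, the carbon with the hydrogen. That choice of ends gives `COC(=O)c1cccc(-[c:4]2[n:8][s:2][cH:9][c:1]2Cl)c1`. This product holds a five-membered ring, an isothiazole. Reading round that ring from the aryl-bearing carbon, the atoms run C4, N8, S2, C9, C1, and the new C4-C1 bond closes it. The chlorine therefore stands on the ring carbon next to the one holding the aryl group, and the hydrogen stands on the ring carbon next to sulfur. The nitrogen-sulfur bond is present on both sides of the arrow. In the product, C4-N8 and C1-C9 are both ring bonds.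

That is everything a chemist can read from the drawing. How far have C4-C1 and S2-C9 come at the saddle point, and where does this step stand among its own kind?

Counted from the complex of the two partners, the energies are electronic, at B3LYP-D3(BJ)/def2-SVP in the gas phase; how far a bond has come is measured by the share made of its change in Wiberg bond order from end to end of the path. 16.3 kcal/mol is the barrier, -76.3 kcal/mol the reaction energy. At the saddle point C4-C1 measures 2.38 Å (bond order 0.21) and S2-C9 measures 2.67 Å (bond order 0.25). The 205 steps of its class, computed alike, have a median of 18% for how far the two forming bonds have come at the saddle point, and eight of ten lie between 16% and 20%; here it is 19% on the mean: this step lies at the upper edge of that span, within a point of its end. Cut in two at their median reaction energy, -75.4 kcal/mol, these steps part so: the more downhill half has its saddle points at a median of 17%, the other half at 19%: in this class the bonds have come less far at the saddle points of the more downhill steps; this step is of the more downhill half. Three classes, computed alike and ordered by their median reaction energies, each with that median and, behind it, the median of how far the bonds have come at its saddle points: this step's own class, 205 steps: -75.4 kcal/mol, 18%; 68 steps of the kind a [2+2] cycloaddition of two ketenes to a cyclobutane-1,3-dione: -27.8 kcal/mol, 39%; 74 steps of the kind a loss of dinitrogen from a 2,5-disubstituted tetrazole to a nitrile imine: +20.4 kcal/mol, 68%. Within 2 points of the median of this step's class: there lie eight of ten or more of its steps, and so much a next step of the class has to allow for; less far the more downhill that next step is. B3LYP-D3(BJ)/def2-SVP puts this step's reaction energy too high: on the same geometries ωB97M-V/def2-TZVP gives -85.3 kcal/mol. At ωB97M-V/def2-TZVP the median reaction energy for this step's class would be about -83 kcal/mol in place of -75.4 kcal/mol.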